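`[CH:9]#[N+:7][CH2-:3].CO/[CH:1]=[CH:2]/[N+](=O)[O-]>>CO[C@H:1]1[CH2:3][N:7]=[CH:9][C@@H:2]1[N+](=O)[O-]`

`[CH:9]#[N+:7][CH2-:3].CC/[CH:1]=[CH:2]/[N+](=O)[O-]>>CC[C@@H:1]1[CH2:3][N:7]=[CH:9][C@H:2]1[N+](=O)[O-]`

One class holds both reactions shown: taken from left to right as drawn, either one is a 1,3-dipolar cycloaddition of a nitrile ylide to an alkene.

Same in both: the left-hand side holds the nitrile ylide `[CH:9]#[N+:7][CH2-:3]`, and its partner is an alkene with a nitro group on C2. That partner is `CO/[CH:1]=[CH:2]/[N+](=O)[O-]` in the methoxy member and `CC/[CH:1]=[CH:2]/[N+](=O)[O-]` in the ethyl member. Each right-hand side is one molecule, a five-membered ring with one nitrogen in it. Its ring atoms, in sequence, are C1, C3, N7, C9 and C2.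

New on the right, for both members: C9-C2 forms, between the ylide's terminal carbon C9 and the alkene carbon that bears the nitro group. C3-C1 forms too, between the ylide's methylene end and the other alkene carbon. C2-C1 drops to a single bond, so the alkene's double bond is gone. The ylide's carbon-nitrogen triple bond is gone as well, and a carbon-nitrogen double bond stands in the ring in its place.

The one group that is changed is the one on C1: methoxy in the methoxy member, joined through its oxygen, and ethyl in the ethyl member, joined through its methylene carbon. On the left it sits on the alkene carbon C1, on the right on the ring carbon C1, so on both sides it stands directly on an atom whose bonds change.

What is compared throughout is the reaction energy at B3LYP-D3(BJ)/def2-SVP in the gas phase; one definition serves both members: right-hand side less left-hand side, taken between the separate, relaxed molecules of the two sides; lower means further towards the negative; at 1.0 kcal/mol or less apart, two reaction energies are too close to call; the four numbers rest on the structures optimised at B3LYP-D3(BJ)/def2-SVP, on which the harmonic frequencies are computed at the same level; free energy is meant at 298.15 K, with each molecule as an ideal gas at 1 atm; a product that is one molecule has less free motion than the two reactants had, and only the free energy counts that loss of entropy. Taken in electronic energy, the reaction energy is -63.3 kcal/mol in the methoxy member's case and -68.7 kcal/mol in the ethyl member's; the ethyl member's reaction energy is the lower of the two, by 5.4 kcal/mol. In free energy, -45.5 kcal/mol is computed as the reaction energy of the methoxy member, -50.0 kcal/mol as that of the ethyl member; the ethyl member's reaction energy is the lower of the two, by 4.5 kcal/mol. The difference, the ethyl member's reaction energy less the methoxy member's, is itself a reaction energy: that of a formal exchange, the ethyl member's reaction run forwards and the methoxy member's run backwards. The step from electronic energy to free energy changes the reaction energy of the methoxy member by +17.8 kcal/mol and that of the ethyl member by +18.7 kcal/mol; the difference reads -5.4 kcal/mol in electronic energy and -4.5 kcal/mol in free energy and so changes by 0.9 kcal/mol. From 176 reactions of this class 149 pairs were formed and counted: the median sizes are 19.3 kcal/mol for the shift of a reaction energy and 0.6 kcal/mol for the change of a difference; in eight pairs out of ten the change stays at 1.0 kcal/mol or less; of 115 pairs with a lower member in electronic energy, that member is still the lower in free energy in 103, the other one in none, and the call is too close in 12; that count includes this pair. On a further pair from this class, take the difference in free energy to be its value in electronic energy: within 1.0 kcal/mol of that value eight times out of ten; the lower member stays the lower in 103 of 115 pairs that can be ranked; the 0.6 kcal/mol of a difference compares with 19.3 kcal/mol for a reaction energy on its own: at least double; what is measured is the change of the kind of energy, not the error of the harmonic treatment. This pair: a change of 0.9 kcal/mol in the difference, within the 1.0 kcal/mol that covers eight pairs in ten; in electronic energy as in free energy, the lower reaction energy belongs to the ethyl member.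

How often such an estimate holds was counted on some computed cases of the class; for further cases it may hold less often.

With the geometries unchanged, a better level, ωB97M-V/def2-TZVP, gives electronic reaction energies of -70.6 kcal/mol for the methoxy member and -74.8 kcal/mol for the ethyl member.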